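`C/[CH:5]=[CH:7]/[CH2:1][CH2:9]/[CH:8]=[CH:6]/Cl>>C[C@@H:5]([CH:7]=[CH2:1])[C@@H:6](Cl)[CH:8]=[CH2:9]`

`C/[CH:5]=[CH:7]/[CH2:1][CH2:9]/[CH:8]=[CH:6]/C(N)=O>>C[C@@H:5]([CH:7]=[CH2:1])[C@@H:6](C(N)=O)[CH:8]=[CH2:9]`

Taken from left to right as drawn, the one reaction is a Cope rearrangement and so is the other.

The carbon framework on the left-hand side is the same in the chloro member and the carbamoyl member: an open chain whose labelled carbons run in the sequence C5, C7, C1, C9, C8, C6, with a methyl group on C5. The chain holds two double bonds, C5-C7 and C8-C6, and its two middle carbons, C1 and C9, are methylene groups joined by a single bond. The right-hand side of each reaction is one open-chain isomer of the left-hand molecule. It has the C5-C6 bond, which the left-hand side lacks, and C1-C9 is gone. C7-C1 rises to a double bond, and so does C9-C8. C5-C7 drops to a single bond, and C8-C6 drops to a single bond. C1 and C9 are now the methylene ends of two vinyl groups, one on C5 and one on C6, and C5 and C6 are stereocentres. One group changes from one member to the other: a chlorine atom in the chloro member, a carbamoyl group in the carbamoyl member. On both sides it sits on C6, an atom whose bonds change: on the left-hand side at the chain end opposite the methyl group, on the right-hand side on a carbon of the C5-C6 bond.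

Gas phase and electronic energy are common to the four reaction energies; lower means further towards the negative; at 1.0 kcal/mol or less apart, two reaction energies are too close to call; the structures of reactants and products were optimised once, at B3LYP-D3(BJ)/def2-SVP, and both levels use them; either member's reaction energy is a difference between the reactant and the product, each at its lowest located minimum: right-hand side less left-hand side.

At B3LYP-D3(BJ)/def2-SVP the reaction energy of the chloro member is 1.7 kcal/mol and that of the carbamoyl member 4.8 kcal/mol; the difference comes to 3.1 kcal/mol, and the lower value belongs to the chloro member.

The reaction energies at ωB97M-V/def2-TZVP are 1.2 kcal/mol (the chloro member) and 3.6 kcal/mol (the carbamoyl member); the two differ by 2.4 kcal/mol, with the chloro member the lower.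

The difference, the carbamoyl member's reaction energy less the chloro member's, is what a formal exchange would cost or give: the carbamoyl member's reaction forwards together with the chloro member's backwards.

As the level changes, the chloro member's reaction energy shifts by -0.5 kcal/mol, the carbamoyl member's by -1.2 kcal/mol; the difference between the two changes by 0.7 kcal/mol, from +3.1 kcal/mol to +2.4 kcal/mol.

The count for this class covers 249 pairs built from 192 reactions: the median shift of a reaction energy is 1.7 kcal/mol in size, the median change of a difference 0.7 kcal/mol; eight in ten differences change by 1.3 kcal/mol or less; a lower member is named at B3LYP-D3(BJ)/def2-SVP in 184 pairs; at ωB97M-V/def2-TZVP that member stays lower in 155, gives way in none, and the call is too close in 29; this pair was itself counted.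

In the case of one more pair from this class, no correction is applied: the difference at B3LYP-D3(BJ)/def2-SVP is taken over at ωB97M-V/def2-TZVP, and eight times out of ten that misses by 1.3 kcal/mol or less; of the 184 ranked pairs the ranking survives in 155; for a single reaction energy the median shift is 1.7 kcal/mol, two times the difference's 0.7 kcal/mol or more; the accuracy of either level is not what these counts test.

For this pair the rule is off by 0.7 kcal/mol, a miss within the 1.3 kcal/mol that covers eight pairs in ten; and the chloro member keeps the lower reaction energy from B3LYP-D3(BJ)/def2-SVP to ωB97M-V/def2-TZVP.

How often such an estimate holds was counted on some computed cases of the class; for further cases it may hold less often.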